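The trifluoromethyl member: `C[C:4](=[O:6])[C:2](c1cccnc1)=[C:7]=[O:5].FC(F)(F)[CH:10]=[O:1]>>C[C:4]1=[C:2](c2cccnc2)[C:7](=[O:5])[O:1][C@@H:10](C(F)(F)F)[O:6]1`

The methyl member: `C[C:4](=[O:6])[C:2](c1cccnc1)=[C:7]=[O:5].C[CH:10]=[O:1]>>C[C:4]1=[C:2](c2cccnc2)[C:7](=[O:5])[O:1][C@@H:10](C)[O:6]1`

Taken from left to right as drawn, the one reaction is a [4+2] cycloaddition of an alpha-oxoketene with a carbonyl compound to a 1,3-dioxin-4-one and so is the other.

Single change between the two structures: the group on C10, a trifluoromethyl group in the trifluoromethyl member and a methyl group in the methyl member. Everything I note next applies to both members.

Left-hand side: two molecules. One is the alpha-oxoketene, where C2 carries the pyridine ring, is double-bonded to the ketene carbon C7 and is singly bonded to C4; C4 carries a methyl group and is double-bonded to O6. The other is an aldehyde, with C10 double-bonded to O1 and carrying one hydrogen and the varied group.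

Right-hand side: one molecule, with a new six-membered ring holding two oxygen atoms. Its ring is made of C4, C2, C7, O1, C10 and O6, each bonded to the next, with O6 bonded back to C4.

New on the right: O6-C10 forms and C7-O1 forms. C4-C2 rises to a double bond. O6-C4 drops to a single bond, C2-C7 drops to a single bond, and C10-O1 drops to a single bond. So the double bonds at O6 and O1 on the left are gone from those positions, and C7 stays double-bonded only to O5.

Where the varied group sits: directly on C10 on both sides, so on an atom whose bonds change. On the left C10 is the aldehyde carbon; on the right it is the ring carbon between O1 and O6.

Lower means more negative or less positive, and a lower member is named only where the two differ by more than 1.0 kcal/mol; either member's reaction energy is a difference between the separate, relaxed molecules of the two sides: right-hand side less left-hand side; what is compared throughout is the electronic reaction energy in the gas phase; at neither level is a structure relaxed again: reactants and products stand as optimised at B3LYP-D3(BJ)/def2-SVP.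

At B3LYP-D3(BJ)/def2-SVP, -37.2 kcal/mol is computed as the reaction energy of the trifluoromethyl member, -36.1 kcal/mol as that of the methyl member, so that the trifluoromethyl member lies 1.1 kcal/mol lower.

For the reaction energy at B3LYP-D3(BJ)/def2-TZVP the calculation returns -28.3 kcal/mol for the trifluoromethyl member and -28.4 kcal/mol for the methyl member; the two differ by 0.1 kcal/mol: too close to call.

The difference, the methyl member's reaction energy less the trifluoromethyl member's, is what a formal exchange would cost or give: the methyl member's reaction forwards together with the trifluoromethyl member's backwards.

As the level changes, the trifluoromethyl member's reaction energy shifts by +8.9 kcal/mol, the methyl member's by +7.7 kcal/mol; the difference was +1.1 kcal/mol and becomes -0.1 kcal/mol: a change of 1.2 kcal/mol.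

Within the class (824 counted pairs from 468 reactions), the median shift of a reaction energy is 7.5 kcal/mol in size, the median change of a difference 0.5 kcal/mol; eight in ten differences change by 1.0 kcal/mol or less; for the 551 pairs that can be ranked at B3LYP-D3(BJ)/def2-SVP, the ranking at B3LYP-D3(BJ)/def2-TZVP is the same in 502, reversed in none and too close to call in 49; that count includes this pair.

In the case of one more pair from this class, the difference at B3LYP-D3(BJ)/def2-SVP is kept as the estimate at B3LYP-D3(BJ)/def2-TZVP, with 1.0 kcal/mol either way covering eight cases out of ten; of the 551 ranked pairs the ranking survives in 502; single reaction energies are shifted at least twice as much, 7.5 kcal/mol against 0.5 kcal/mol in the median; whether either level is right in itself, these counts do not say.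

The rule, applied to this pair, misses by 1.2 kcal/mol, outside the 1.0 kcal/mol allowed; and a ranking is possible at B3LYP-D3(BJ)/def2-SVP (the trifluoromethyl member lower) but not at B3LYP-D3(BJ)/def2-TZVP.

How often such an estimate holds was counted on some computed cases of the class; for further cases it may hold less often.

The reaction energies are better taken from ωB97M-V/def2-TZVP, which on the same geometries gives -35.3 kcal/mol for the trifluoromethyl member and -35.4 kcal/mol for the methyl member.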